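The bonds that form and break all lie at or next to cobalt in this step: `[CoH:1]<-1(<-[P:3](c2ccccc2)(C)C)(<-[CH:4](=[CH2:2]1)[C@H](C1C(c2ccccc2C(C=1)=O)=O)O)(<-[C-:6]#[O+])<-[C-]#[O+]>>[Co:1](<-[C-:6]#[O+])([C@H:4]([C@@H](O)C1C(c2c(C(=O)C=1)cccc2)=O)[CH3:2])(<-[C-]#[O+])<-[P:3](c1ccccc1)(C)C`. C2-H1 forms, and Co1-H1 and Co1-C2 pass into an agostic contact. What happens here is a hydride shift from cobalt to the end carbon of a bound alkene. At the start Co1 bears dimethylphenylphosphine and two carbon monoxide ligands, along with the hydride H1 and the alkene C2-C4, and C4 carries a secondary alcohol bearing a naphthoquinone ring. The structures and energies come from the neural network potential OrbMol v2; OrbMol v2 approximates ωB97M-V/def2-TZVPD, and a small network taught at that level on similar steps corrected both geometries and energies. The alkene starts lined up with the bond from Co1 to H1. On Co1, P3 starts opposite H1, and at the end it still stands opposite H1.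

The forecaster saw the drawing, the kind of step, the method and a note on the starting form, and no number. The forecaster began from a saturated metal and reasoned that insertion left an electron-poor alkyl, trading the alkene hold for a metal-carbon bond and a carbon-hydrogen bond. It judged that hydrogen migrates easily, its spherical orbital bonding in several directions at once, and that the aligned alkene needed little reorganisation, and it expected a low barrier. It reasoned that the branched alkyl at C4, carrying the alcohol and the quinone ring, was crowded against the phosphine and the carbonyls at some cost in energy, partly offset by carbon monoxides that made the metal less willing to hold the alkene. It further judged that the strong donor P3 opposite H1 weakened Co1-H1, favouring a lower barrier and a slightly earlier saddle point. It expected the new carbon-hydrogen bond roughly to pay for the lost alkene hold, with the unsaturated product recovering a little through an agostic contact or through the hydroxyl or quinone oxygen, and it committed to a mildly downhill step. At the transition state it expected Co1-H1 to be only modestly stretched, with hydrogen still bridged to the metal, and C2-H1 to remain long.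

Turning to the calculation, the complex was taken as a singlet throughout. The scale is gas-phase electronic energy, from the starting minimum. The step passes over an activation barrier of 1.5 kcal/mol. One initial conformer underlies the barrier. The step ends 1.9 kcal/mol below its start, which leaves 3.4 kcal/mol for the reverse step. In one direction, forward or back, the barrier lies near the error of the method. Zero-point energy is not part of the electronic energies, and a hydrogen moves in this step.

C2-H1 is 1.66 Å at the top and 1.23 Å at the finish, and Co1-H1 stands at 1.48 Å at the top, against 1.47 Å at the outset and 1.63 Å at the finish. Co1-C2 moves from 2.16 Å through 2.12 Å at the top to 2.14 Å. C4-C2 goes from 1.37 Å at the outset to 1.40 Å at the top and to 1.47 Å at the finish, and at the top Co1-C4 is 2.11 Å, at the finish 1.99 Å. At the outset Co1-P3 is 2.21 Å, at the top 2.19 Å, at the finish 2.16 Å, and at the top Co1-C6 measures 1.77 Å; it is 1.76 Å at the outset and 1.81 Å at the finish. At the end H1 and C2 are held by Co1 in an agostic contact, which the drawing does not show.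

On the barrier the forecaster named 8.0 kcal/mol, which is 6.5 kcal/mol too high, and the guess for end minus start, -3.0 kcal/mol, proved 1.1 kcal/mol too low. The forecast of 1.68 Å for C2-H1 in the transition state turned out 0.02 Å too long, and the guess of 1.52 Å for Co1-H1 in the transition state turned out 0.04 Å too long. Forms with the ligands rearranged were not computed, and no other reactive group of the molecule was tried. The remaining steps of the cycle were not calculated. Which carbon ends on cobalt was set by the drawing and not found by the calculation.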